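What does "the barrier" of this step mean, when one saddle point seems to come with several numbers?

Let us begin with what the drawing tells us: `c1cc([N:7]=[C:8]=[N:1]c2ccncc2)ccn1.[O:2]=[CH:5][OH:10]>>c1cc([NH:7]/[C:8](=[N:1]/c2ccncc2)[O:2][CH:5]=[O:10])ccn1`. The central carbon C8 stands between two nitrogens, N7 and N1, and is double-bonded to both. Each of these nitrogens carries a pyridine ring, attached at the ring carbon opposite the ring nitrogen. In the acid, C5 carries one hydrogen, the carbonyl oxygen O2 and the hydroxyl oxygen O10, and O10 holds H10.

Now compare the two sides of the arrow. N7-H10 forms, C8-O2 forms and O10-H10 breaks. In the drawing, N7-C8 drops to a single bond, O2-C5 drops to a single bond and C5-O10 rises to a double bond. The step drawn here, read from left to right, is an addition of a carboxylic acid to a carbodiimide over a ring of six, giving the O-acylisourea.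

That leaves two questions for us. How high is the saddle point of this step, and how far does its height move when we change the kind of energy we count?

What follows is electronic energy at ωB97M-V/def2-TZVP on geometries from B3LYP-D3(BJ)/def2-SVP in the gas phase, with each barrier counted from the separated molecules, wherever nothing else is named. On this footing the step has an 8.9 kcal/mol barrier at ωB97M-V/def2-TZVP//B3LYP-D3(BJ)/def2-SVP in the gas phase, in electronic energy, above the separated molecules. From here, take one kind of energy at a time, like rungs on a ladder. The next rung holds a 7.6 kcal/mol barrier at ωB97M-V/def2-TZVP//B3LYP-D3(BJ)/def2-SVP in the gas phase, in electronic energy with zero-point energy, above the separated molecules. The rung after that holds a 7.1 kcal/mol barrier at ωB97M-V/def2-TZVP//B3LYP-D3(BJ)/def2-SVP in the gas phase, in enthalpy, above the separated molecules. Then comes a 19.6 kcal/mol barrier at ωB97M-V/def2-TZVP//B3LYP-D3(BJ)/def2-SVP in the gas phase, in free energy (harmonic, 1 atm), above the separated molecules.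

There is one more choice to make, in how soft vibrations are handled. The treatment of low modes after Grimme gives each vibration an entropy between that of a harmonic oscillator and that of a free rotor, nearer the rotor the softer the vibration, while zero-point energy and enthalpy stay harmonic. This choice brings a 20.0 kcal/mol barrier at ωB97M-V/def2-TZVP//B3LYP-D3(BJ)/def2-SVP in the gas phase, in free energy (low modes after Grimme, 1 atm), above the separated molecules.

The last switch on the ladder is the standard state. Changing it brings a 17.7 kcal/mol barrier at ωB97M-V/def2-TZVP//B3LYP-D3(BJ)/def2-SVP in the gas phase, in free energy (harmonic, 1 M), above the separated molecules. With the low modes treated after Grimme, the same switch brings an 18.1 kcal/mol barrier at ωB97M-V/def2-TZVP//B3LYP-D3(BJ)/def2-SVP in the gas phase, in free energy (low modes after Grimme, 1 M), above the separated molecules.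

So much for the saddle point; now for where the step leads.

The step ends with a -7.0 kcal/mol reaction energy at B3LYP-D3(BJ)/def2-SVP in the gas phase, in electronic energy, between the minima at the two ends of the path. The calculation also gives a -9.1 kcal/mol reaction energy at ωB97M-V/def2-TZVP//B3LYP-D3(BJ)/def2-SVP in the gas phase, in electronic energy, between the minima at the two ends of the path.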